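Both members share one skeleton, and the hydrogen member `C=[C:4]([CH3:7])/[C:1](C)=[N:6]/N` displays it plainly. C4 carries a terminal methylene group, the carbon C7 and the carbon C1. C1 bears a methyl group and is drawn with a double bond to N6, and N6 carries an amino group of its own. The labelled reaction is `C=[C:4](/[C:1](C)=[N:6]/N)[CH3:7]>>C=[C:4]=[C:1](C)[N:6](N)[CH3:7]`. Between reactant and product C7-C4 breaks and C7-N6 forms. C1-C4 rises to a double bond, and C1-N6 drops to a single bond. The product therefore has an allene unit, with C7 attached to N6. The reacting atoms C7, C4, C1 and N6 form a ring of four atoms at the transition state.

The one change sits on C7, the atom that gives up one bond and takes on another. In the hydrogen member C7 is a methyl carbon. In the amino member `C=C(CN)/C(C)=N/N` one of its hydrogens is replaced by an amino group, and nothing else differs.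

The forecaster reasoned that a carbon migrating toward nitrogen would be depleted of electron density at the transition state. It reasoned that a lone pair on a nitrogen attached to C7 could delocalise into the emptying orbital there, a support that a methyl carbon would lack. The forecaster thought that the same donation would weaken C7-C4 in the reactant. The products were expected to respond only weakly to the amino group. The forecaster expected the amino member to have the clearly lower barrier.

On the convention for the energies: barriers are counted from the reactant as the data set optimised it on its own; unless something else is named they are given in electronic energy, in the gas phase, at B3LYP-D3/TZVP. The energies are the RGD1 data set's own, at B3LYP-D3/TZVP; the set assigned each saddle point to its reaction with a trained classifier and reports no path followed from any of them at a DFT level; bond orders and charges are ours, at B3LYP-D3(BJ)/def2-SVP on the data set's geometries. On the ranking of the two members: the blind forecast that the amino member would have the lower barrier holds: the barrier in electronic energy at B3LYP-D3/TZVP in the gas phase (above the reactant as the data set optimised it on its own) for the hydrogen member, 95.3 kcal/mol, is higher than that for the amino member, 82.7 kcal/mol. Set side by side, the barrier in electronic energy at B3LYP-D3/TZVP in the gas phase (above the reactant as the data set optimised it on its own) of the amino member lies 12.6 kcal/mol below that of the hydrogen member. The blind forecast of 6.0 kcal/mol for the gap by which the amino member would lie below the other, both barriers taken in electronic energy at B3LYP-D3/TZVP in the gas phase (above the reactant as the data set optimised it on its own), came out 6.6 kcal/mol too small.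

The two transition states can now be inspected bond by bond. The group stands on C7, and the breaking bond comes up for inspection. In the optimised structures C7-C4 at the transition state of the hydrogen member, 2.30 Å, is shorter than that bond at the transition state of the amino member, 2.59 Å. For the forming bond, C7-N6 at the transition state of the amino member, 2.32 Å, is longer than that bond at the transition state of the hydrogen member, 2.09 Å. On bond orders and charges, charges are IAO charges and bond orders are Wiberg bond orders in the IAO basis, at B3LYP-D3(BJ)/def2-SVP on the data set's geometries. Within the amino member, C7-C4 is further along than C7-N6 at the transition state of the amino member. As to position, the transition state is central in both members.

The charges on three atoms of the ring are next. At the migrating carbon, the charge on C7 at the transition state of the hydrogen member, -0.37 e, is more negative than that at the transition state of the amino member, -0.10 e. At the receiving nitrogen, the charge on N6 at the transition state of the amino member, -0.27 e, is more negative than that at the transition state of the hydrogen member, -0.12 e. At the carbon that gives up C7, the charge on C4 at the transition state of the amino member, -0.14 e, is more negative than that at the transition state of the hydrogen member, -0.09 e. For the product side, the reaction energy in electronic energy at B3LYP-D3/TZVP in the gas phase (between the molecules of the two sides, each as the data set optimised it on its own) for the hydrogen member, 31.4 kcal/mol, is higher than that for the amino member, 27.4 kcal/mol. At this level, and counted from the reactants, the products respond more to the amino group than the forecaster expected.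

Which charge at the transition state goes with the barrier in this pair?

In this pair the lower barrier in electronic energy at B3LYP-D3/TZVP in the gas phase goes with the more negative charge on C4 at the transition state.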